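A: Look at `CC[C@H:6]([C:7]#[CH:3])[O:1][CH:4]=[CH2:2]` as drawn. C6 carries an ethyl group, the ether oxygen O1 and the alkyne carbon C7. C7 is triply bonded to the terminal carbon C3. On the other side of O1 sits a vinyl group, C4 doubly bonded to the methylene end C2.

B: And the product?

A: `CC[CH:6]=[C:7]=[CH:3][CH2:2][CH:4]=[O:1]`. C2-C3 forms and O1-C6 breaks. C4-O1 rises to a double bond, giving the aldehyde. C6-C7 rises to a double bond, and C7-C3 drops to a double bond, giving the allene. C2-C4 drops to a single bond. The reacting atoms form a ring of six atoms at the transition state.

B: What would one expect from the structures alone?

A: The forecaster reasoned that a strong carbon-oxygen bond must be loosened before the new carbon-carbon bond and the carbonyl group pay it back. It thought that making an allene should push the barrier up somewhat. The forecaster argued that the ethyl group on C6 would counteract this by stabilising positive charge growing on C6.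

B: And the sequence of the two bonds?

A: The forecaster pictured the carbon-oxygen bond as already stretched at the saddle point, and it thought that the carbon-carbon bond would still be long there. It expected O1-C6 to change before C2-C3, though within one continuous event.

B: Position and shape of the path?

A: The forecaster judged the reaction to release energy, which should place the saddle point somewhat ahead of the midpoint. It reasoned that the advanced bond breaking would nevertheless make the transition state central. The forecaster assumed a single saddle point with no intermediate, so it expected the path to run in one stage.

B: Then the conventions, ahead of any number.

A: On energies, what follows is electronic energy at B3LYP-D3(BJ)/def2-SVP in the gas phase wherever nothing else is named, with each barrier counted from the minimum at the reactant end of the path. On the electronic descriptors, charges are IAO charges and bond orders are Wiberg bond orders in the IAO basis.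

B: Start on the reactant side of the stretch. Where do the two ends C2 and C3 stand, and how is the ether bond?

A: 26% into the stretch of the path in which the bonds change, the electronic energy at B3LYP-D3(BJ)/def2-SVP in the gas phase stands at 21.6 kcal/mol above the minimum at the reactant end of the path; C2-C3 is 2.38 Å long (bond order 0.16), O1-C6 is 1.63 Å long (0.71).

B: How high is the top?

A: The path passes over a 24.8 kcal/mol barrier in electronic energy above the minimum at the reactant end of the path at B3LYP-D3(BJ)/def2-SVP in the gas phase. On the same geometry the second functional yields a 29.7 kcal/mol barrier in electronic energy above the minimum at the reactant end of the path at ωB97M-V/def2-TZVP//B3LYP-D3(BJ)/def2-SVP in the gas phase.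

B: So for the height?

A: The blind forecast of 29.0 kcal/mol for the barrier in electronic energy above the minimum at the reactant end of the path at B3LYP-D3(BJ)/def2-SVP in the gas phase was 4.2 kcal/mol too high.

B: Where on the stretch does that top lie?

A: In the computed path the transition state lies at 41% of the stretch of the path in which the bonds change. Regarding its position, the blind forecast that the transition state would be central does not hold: judged by how far the bond changes have come, the transition state is early.

B: Now look beyond the top, at the same two bonds.

A: 51% into the stretch of the path in which the bonds change, the electronic energy at B3LYP-D3(BJ)/def2-SVP in the gas phase stands at 23.0 kcal/mol above the minimum at the reactant end of the path; C2-C3 is 2.12 Å long (bond order 0.46), O1-C6 is 1.90 Å long (0.37).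

B: Can each bond be given its own midpoint?

A: Yes: O1-C6 is half changed at 44% of the stretch of the path in which the bonds change, and C2-C3 is half changed at 53% of that stretch.

B: What does that say on the sequence?

A: As to the sequence, the blind forecast that O1-C6 would change before C2-C3 along the path has the numbers leaning in its favour: they put O1-C6 ahead, though not by enough on every measure for a firm call.

B: And the shape of the path?

A: The forecast that the path would run in one stage holds: along the path the bonds change in one stage.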